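`N#Cc1ccc([C@H:6]([CH3:5])[O:3][CH:1]=[O:9])cc1`

One change between the two structures: the group on C6. In one member it is 4-cyanophenyl, in the other 2-fluorophenyl, and the rest of the ester is the same in both. Writing both out with labels, so I can read them again later: the 4-cyanophenyl reaction is `N#Cc1ccc([C@H:6]([CH3:5])[O:3][CH:1]=[O:9])cc1>>N#Cc1ccc([CH:6]=[CH2:5])cc1.[O:3]=[CH:1][OH:9]`, and the 2-fluorophenyl reaction is `Fc1ccccc1[C@@H:6]([CH3:5])[O:3][CH:1]=[O:9]>>Fc1ccccc1[CH:6]=[CH2:5].[O:3]=[CH:1][OH:9]`.

Reading the drawing: the carbonyl oxygen O9 takes H5 from the methyl carbon C5. H5-O9 forms, H5-C5 breaks, and C6-O3 breaks as well. C5-C6 rises to a double bond, O3-C1 rises to a double bond, and C1-O9 drops to a single bond. All of this happens in the same step, and the reacting atoms C1, O3, C6, C5, H5 and O9 form a ring of six atoms at the transition state. Both reactions give `O=CO` as one product. The other product keeps its aryl group on C6.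

Where is the change? The aryl group is attached directly to C6, an atom that loses a bond. The fluorine stands on the ring carbon next to the one bearing C6, and the cyano group on the ring carbon opposite it.

Open questions for these notes. What does swapping the group do to the barrier? How long is C6-O3 in each transition state? Which bonds have come furthest in each? Where does each step end?

Energies come next: energies are given in electronic energy at ωB97M-V/def2-TZVP//B3LYP-D3(BJ)/def2-SVP in the gas phase, unless something else is named, and a barrier is counted from the reactant at its lowest located minimum. Going from the 2-fluorophenyl member to the 4-cyanophenyl member raises the barrier in electronic energy above the reactant at its lowest located minimum at ωB97M-V/def2-TZVP//B3LYP-D3(BJ)/def2-SVP in the gas phase by 1.1 kcal/mol, from 49.6 kcal/mol to 50.7 kcal/mol.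

Now the transition states, one bond at a time. A note for reading the progress of each bond: the bond orders are of Wiberg's kind, in the IAO basis, at B3LYP-D3(BJ)/def2-SVP.

The group stands on C6. The bond to ask about now is C6-O3. C6-O3 at the transition state of the 4-cyanophenyl member, 2.15 Å, is shorter than that bond at the transition state of the 2-fluorophenyl member, 2.19 Å.

Next, all three forming and breaking bonds side by side. The optimised structures have lengths of 1.39 Å for H5-O9 and 1.26 Å for H5-C5 and 2.15 Å for C6-O3 at the transition state of the 4-cyanophenyl member, and lengths of 1.40 Å for H5-O9 and 1.26 Å for H5-C5 and 2.19 Å for C6-O3 at the transition state of the 2-fluorophenyl member.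

How does C6-O3 compare with the two bonds at H5 in each member? C6-O3 is further along than H5-O9 at the transition state of the 4-cyanophenyl member, and at the transition state of the 4-cyanophenyl member, C6-O3 is further along than H5-C5. On the fluorine side, at the transition state of the 2-fluorophenyl member, C6-O3 is further along than H5-O9, and at the transition state of the 2-fluorophenyl member, H5-C5 is less advanced than C6-O3.

For the two bonds at H5 and the overall evenness of the change, the two members are about the same in the H5-O9 distance, the H5-C5 distance, the mean share of their change in bond order that the three forming and breaking bonds have made and the synchronicity, all at the transition state. As for the place of the saddle point along the path, the transition state is central in both members.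

Where the step ends: the reaction energy in electronic energy between the separate, relaxed molecules of the two sides at ωB97M-V/def2-TZVP//B3LYP-D3(BJ)/def2-SVP in the gas phase for the 2-fluorophenyl member, 18.3 kcal/mol, and that for the 4-cyanophenyl member, 17.9 kcal/mol, are about the same.

Back to the barriers for one final look: the barrier in electronic energy above the reactant at its lowest located minimum at B3LYP-D3(BJ)/def2-SVP in the gas phase for the 2-fluorophenyl member, 43.5 kcal/mol, and that for the 4-cyanophenyl member, 44.3 kcal/mol, are about the same.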